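Start with the drawing and look at what sits on each reacting atom: `CC[N+:9](=[CH2:4])[O-:1].Clc1cccc([C:8]#[CH:6])c1>>CC[N:9]1[CH2:4][CH:6]=[C:8](c2cccc(Cl)c2)[O:1]1`. C4 is a bare methylene end bound to N9, and N9 also carries the ethyl group and O1. On the other partner, C6 carries a hydrogen, and C8 carries the phenyl ring with its meta chlorine. As drawn, from left to right, this step is a 1,3-dipolar cycloaddition of a nitrone to an alkyne. What has to change? Two bonds form, C4-C6 and O1-C8, while C4-N9 drops to a single bond and C6-C8 drops from a triple to a double bond. The product ring has five atoms: C4, C6, C8, O1 and N9.

How high would you put the barrier from the structures alone? The forecaster reasoned that it should exceed the barrier for an activated alkene, because the linear carbon framework has to bend. It expected the aryl ring to lower the alkyne's acceptor orbital and to stabilise developing charge at C8. The meta chlorine would add a further pull. On the reaction energy, the forecaster reasoned that two pi bonds would be traded for two sigma bonds and that the charge separation of the nitrone would be quenched. It expected the weak nitrogen-oxygen bond in the ring to temper that gain.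

Now to the calculation. Unless something else is named, barriers are counted from the separated molecules and given in electronic energy, in the gas phase, at ωB97M-V/def2-TZVP//B3LYP-D3(BJ)/def2-SVP. The calculation finds a 12.5 kcal/mol barrier in electronic energy above the separated molecules at ωB97M-V/def2-TZVP//B3LYP-D3(BJ)/def2-SVP in the gas phase. The blind forecast of 22.0 kcal/mol for the barrier in electronic energy above the separated molecules at ωB97M-V/def2-TZVP//B3LYP-D3(BJ)/def2-SVP in the gas phase came out 9.5 kcal/mol too high.

Is that the only barrier you can quote? Take zero-point energy next, and you have a 13.4 kcal/mol barrier in electronic energy with zero-point energy above the separated molecules at ωB97M-V/def2-TZVP//B3LYP-D3(BJ)/def2-SVP in the gas phase. Enthalpy brings a 13.1 kcal/mol barrier in enthalpy above the separated molecules at ωB97M-V/def2-TZVP//B3LYP-D3(BJ)/def2-SVP in the gas phase. Move to free energy and you meet a 25.5 kcal/mol barrier in free energy (harmonic, 1 atm) above the separated molecules at ωB97M-V/def2-TZVP//B3LYP-D3(BJ)/def2-SVP in the gas phase. Treat the low modes after Grimme and the figure becomes a 26.8 kcal/mol barrier in free energy (low modes after Grimme, 1 atm) above the separated molecules at ωB97M-V/def2-TZVP//B3LYP-D3(BJ)/def2-SVP in the gas phase. For dissolved species, the standard state of a free energy is the reference concentration to which every molecule is referred, a fixed number of moles per litre in place of a fixed gas pressure. With that reference, the harmonic treatment gives a 23.6 kcal/mol barrier in free energy (harmonic, 1 M) above the separated molecules at ωB97M-V/def2-TZVP//B3LYP-D3(BJ)/def2-SVP in the gas phase. The Grimme treatment gives a 24.9 kcal/mol barrier in free energy (low modes after Grimme, 1 M) above the separated molecules at ωB97M-V/def2-TZVP//B3LYP-D3(BJ)/def2-SVP in the gas phase.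

What about the method? Hold the geometries and vary the level. Keeping the structures of the saddle point and of the minima on both sides as B3LYP-D3(BJ)/def2-SVP gave them, the barrier in electronic energy above the separated molecules in the gas phase is 6.5 kcal/mol at B3LYP-D3(BJ)/def2-SVP, 11.9 kcal/mol at M06-2X/6-311+G(d,p), 9.0 kcal/mol at M06-2X/6-31G(d), 5.1 kcal/mol at PBE0-D3(BJ)/def2-SVP and 12.5 kcal/mol at ωB97M-V/def2-TZVP. How far does each stand from the geometry's own level? Set against B3LYP-D3(BJ)/def2-SVP, M06-2X/6-31G(d)//B3LYP-D3(BJ)/def2-SVP raises the barrier, counted from the separated molecules, by 2.5 kcal/mol; both barriers are in electronic energy in the gas phase. Next, set against B3LYP-D3(BJ)/def2-SVP, M06-2X/6-311+G(d,p)//B3LYP-D3(BJ)/def2-SVP raises the barrier, counted from the separated molecules, by 5.4 kcal/mol; both barriers are in electronic energy in the gas phase. Finally, set against B3LYP-D3(BJ)/def2-SVP, PBE0-D3(BJ)/def2-SVP//B3LYP-D3(BJ)/def2-SVP lowers the barrier, counted from the separated molecules, by 1.4 kcal/mol; both barriers are in electronic energy in the gas phase.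

Where does the step lead? The geometry's own level has a reaction energy of -43.3 kcal/mol in electronic energy between the minima at the two ends of the path at B3LYP-D3(BJ)/def2-SVP in the gas phase. The path shows a reaction energy of -45.7 kcal/mol in electronic energy between the minima at the two ends of the path at ωB97M-V/def2-TZVP//B3LYP-D3(BJ)/def2-SVP in the gas phase. The two sides as separate molecules show a reaction energy of -51.0 kcal/mol in electronic energy between the separate, relaxed molecules of the two sides at ωB97M-V/def2-TZVP//B3LYP-D3(BJ)/def2-SVP in the gas phase. The blind forecast of -41.0 kcal/mol for the reaction energy in electronic energy between the separate, relaxed molecules of the two sides at ωB97M-V/def2-TZVP//B3LYP-D3(BJ)/def2-SVP in the gas phase came out 10.0 kcal/mol too high.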